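In `C[C:2]1=[CH:7][CH2:4][CH:11]=[C:8](c2ccc(Br)cc2)[CH2:1]1>>C[c:2]1[cH:7][cH:4][cH:11][c:8](-c2ccc(Br)cc2)[cH:1]1.[H][H]`, the bonds that have to be made and broken are these: H4-H1 forms, and H4-C4 and C1-H1 break. The step drawn here, read from left to right, is a loss of dihydrogen from a cyclohexa-1,4-diene to an arene.

What is the molecule on the left? The reactant `C[C:2]1=[CH:7][CH2:4][CH:11]=[C:8](c2ccc(Br)cc2)[CH2:1]1` is a ring of six carbon atoms, running C1, C2, C7, C4, C11, C8 and back to C1. As drawn, it has two ring double bonds, C7-C2 and C8-C11. C1 and C4 are its two methylene carbons, each with two hydrogens. One hydrogen on each is named here after its carbon: H1 on C1 and H4 on C4.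

What stands on the right? There are two molecules. One is `C[c:2]1[cH:7][cH:4][cH:11][c:8](-c2ccc(Br)cc2)[cH:1]1`, in which the same six carbons now form an arene ring, joined by a single bond to a second benzene ring. The other is dihydrogen, `[H][H]`, made of H4 and H1.

How do the two reacting carbons stand to each other? C1 and C4 lie opposite one another in the ring. The way from one to the other runs through C2 and C7 on one side and through C8 and C11 on the other, three ring bonds each way. The new bond links a hydrogen from C1 with a hydrogen from C4, and the ring keeps all six of its carbons.

What happens to the ring bonds? C4-C7, C4-C11, C2-C1 and C1-C8 are single in the diene, and each gains double-bond character. C7-C2 and C8-C11, the double bonds as drawn, end as bonds of the arene ring. No carbon-carbon bond forms or breaks.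

What does the step bear at its reacting atoms? C1 and C4 carry hydrogens alone. C1 has substituted neighbours on both sides: C2 bears the methyl group, and C8 bears the bromophenyl group, whose bromine stands on the position opposite the link to C8. C4 has plain neighbours: C7 and C11 each bear one hydrogen and no other group.

Counted from the minimum at the reactant end of the path, the energies are electronic, at B3LYP-D3(BJ)/def2-SVP in the gas phase; how far a bond has come is measured by the share made of its change in Wiberg bond order from end to end of the path. This step's barrier is 46.5 kcal/mol and its reaction energy -1.6 kcal/mol. At the saddle point H4-H1 measures 1.03 Å (bond order 0.43), H4-C4 measures 1.51 Å (bond order 0.45) and C1-H1 measures 1.50 Å (bond order 0.46). 48%: so far, on the mean, the three forming and breaking bonds have come at the saddle point; over 45 steps of the class, computed alike, the median is 47%, and the middle eight tenths run from 46% to 48%: this step lies at the upper edge of that span, within a point of its end. Up to a reaction energy of -3.4 kcal/mol, their median, these steps make up the more downhill half, with saddle points at a median of 46%; the other half at 48%: in this class the bonds have come less far at the saddle points of the more downhill steps; this step is of the less downhill half. Beside two other classes computed alike, from the most downhill on, each with its median reaction energy and the median of how far the bonds have come at its saddle points: 410 steps of the kind a 1,3-dipolar cycloaddition of a nitrile sulfide to an alkene: -33.6 kcal/mol, 27%; 657 steps of the kind a 1,3-dipolar cycloaddition of a diazo compound to an alkene: -23.3 kcal/mol, 34%; this step's own class, 45 steps: -3.4 kcal/mol, 47%. A next step of this step's class has one point to allow for around the class's median: eight of ten or more of its steps keep within that; less far the more downhill that next step is. At the more reliable ωB97M-V/def2-TZVP the median reaction energy for the 1,3-dipolar cycloaddition of a nitrile sulfide to an alkene would be about -44 kcal/mol in place of -33.6 kcal/mol. At ωB97M-V/def2-TZVP the median reaction energy for the 1,3-dipolar cycloaddition of a diazo compound to an alkene would be about -31 kcal/mol in place of -23.3 kcal/mol.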